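`[CH:7]#[N+:1][CH2-:9].COC(OC)[CH:4]=[C:5](C)C>>COC(OC)[C@@H:4]1[CH:7]=[N:1][CH2:9][C:5]1(C)C`

`[CH:7]#[N+:1][CH2-:9].CC(C)C[CH:4]=[C:5](C)C>>CC(C)C[C@H:4]1[CH:7]=[N:1][CH2:9][C:5]1(C)C`

Each of the two reactions drawn here, read from left to right, is a 1,3-dipolar cycloaddition of a nitrile ylide to an alkene.

Same in both: the nitrile ylide, a three-atom chain. C7 is a terminal carbon carrying one hydrogen and triple-bonded to N1, and C9 is a methylene end bonded to N1. N1 carries the formal positive charge, C9 the formal negative one. The alkene core is shared too: C4 carries one hydrogen and is double-bonded to C5, and C5 carries two methyl groups. In both reactions C7-C4 forms, C9-C5 forms, and C4-C5 drops to a single bond. Nothing is drawn as breaking. The ylide's carbon-nitrogen triple bond appears as a double bond in the product. The one change is the group on C4, an atom that gains a bond. In the dimethoxymethyl member that group is a carbon carrying one hydrogen and two methoxy groups; in the isobutyl member it is a methylene joined to a carbon carrying one hydrogen and two methyl groups. Each product is a five-membered ring of four carbons and one nitrogen, with one carbon-nitrogen double bond. In that ring, C4 holds the varied group and stands between C7 and C5.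

The energies at both levels rest on the geometries optimised at B3LYP-D3(BJ)/def2-SVP; the numbers compared are electronic energies in the gas phase; the two barriers have the same kind of zero: the separated molecules; a gap is called only where it is larger than 1.0 kcal/mol.

For the dimethoxymethyl member the barrier at B3LYP-D3(BJ)/def2-SVP is 7.1 kcal/mol, for the isobutyl member it is 9.3 kcal/mol: the dimethoxymethyl member has the lower barrier, by 2.2 kcal/mol.

At ωB97M-V/def2-TZVP one finds a barrier of 10.0 kcal/mol for the dimethoxymethyl member and of 12.0 kcal/mol for the isobutyl member; the dimethoxymethyl member's is the lower by 2.0 kcal/mol.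

The barriers move by +2.9 kcal/mol for the dimethoxymethyl member and by +2.7 kcal/mol for the isobutyl member between B3LYP-D3(BJ)/def2-SVP and ωB97M-V/def2-TZVP; taken as the isobutyl member's barrier less the dimethoxymethyl member's, the gap is +2.2 kcal/mol at B3LYP-D3(BJ)/def2-SVP and +2.0 kcal/mol at ωB97M-V/def2-TZVP, a move of 0.2 kcal/mol.

Among 128 counted pairs that 130 reactions of the class form, a single barrier moves by a median of 2.9 kcal/mol, the gap of a pair by a median of 0.2 kcal/mol, signs left aside; eight of ten gaps stay within 0.6 kcal/mol; of the 94 pairs whose gap is called at B3LYP-D3(BJ)/def2-SVP, the order at ωB97M-V/def2-TZVP is the same in 93, the reverse in none and too close to call in 1; the class's count takes in this pair too.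

Where a further pair of the class comes in, carry the gap over from B3LYP-D3(BJ)/def2-SVP to ωB97M-V/def2-TZVP unchanged and allow 0.6 kcal/mol, which covers eight cases of ten; a barrier by itself moves by 2.9 kcal/mol in the median, at least twice as far as a gap (0.2 kcal/mol); these numbers leave aside how near either level comes to the truth.

This pair's gap moves by 0.2 kcal/mol, within the allowance of 0.6 kcal/mol; the pair's order holds: the dimethoxymethyl member has the lower barrier at B3LYP-D3(BJ)/def2-SVP and at ωB97M-V/def2-TZVP.

How often such an estimate holds was counted on some computed cases of the class; for further cases it may hold less often.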